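Which bonds change in the step `C[C:5]1=[C:4](c2ccc(C#N)cc2)[CH2:6][C:8](=[O:3])[CH2:9]1>>C[C:5]([C:4](c1ccc(C#N)cc1)=[CH2:6])=[CH2:9].[C-:8]#[O+:3]`, and what sits at the atoms that react?

The bonds to break are C6-C8 and C9-C8, and both end at the carbonyl carbon C8. The step drawn here, read from left to right, is a cheletropic loss of carbon monoxide from a cyclic ketone to a diene.

The reactant `C[C:5]1=[C:4](c2ccc(C#N)cc2)[CH2:6][C:8](=[O:3])[CH2:9]1` is a five-membered cyclic ketone whose ring runs from C8 through C6, C4, C5 and C9 back to C8. C8 carries O3 through a double bond. C4 and C5 are joined by the ring's carbon-carbon double bond. C4 bears a phenyl ring with a cyano group in the para position, and C5 bears a methyl group. C6 and C9 are methylene carbons, each with two hydrogens.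

Once C8 has left the ring, C6-C4 rises to a double bond and C5-C9 rises to a double bond, while C4-C5 drops to a single bond. The diene `[CH2:9]=[C:5](C)[C:4](=[CH2:6])c1ccc(C#N)cc1` has C6 and C9 as its two methylene ends. The second product `[C-:8]#[O+:3]` is carbon monoxide, built from C8 and O3: the bond C8-O3, double in the ketone, is drawn as a triple bond here, with a formal negative charge on C8 and a formal positive charge on O3.

All barriers rest on electronic energies from B3LYP-D3(BJ)/def2-SVP; barriers are heights above the reactant at its lowest located minimum; the structures are the gas-phase ones throughout, and a solvent model is laid on them in single-point calculations. This step's barrier is 58.5 kcal/mol in a conductor-like polarizable continuum model of acetonitrile and 60.6 kcal/mol in the SMD (solvation model based on density) continuum model of acetonitrile; that makes a shift of +2.1 kcal/mol. Looking at all 453 counted steps of this class, eight of ten shifts lie from +1.0 kcal/mol to +2.1 kcal/mol, around a median of +1.3 kcal/mol; this step belongs to those counted and lies at the upper edge of that span. With a further step of the class in view, the class's rule gives that step's barrier in the SMD model of acetonitrile as the one in the conductor-like model of acetonitrile plus 1.3 kcal/mol, the margin being 0.8 kcal/mol, the span's greatest distance from the median; the margin speaks of the shift alone and leaves open whether either model is right; more than half of the median shift is margin here (0.8 kcal/mol of 1.3 kcal/mol): the direction carries to a further step, the size much less so. On the present step 58.5 kcal/mol plus 1.3 kcal/mol comes out at 59.8 kcal/mol; the calculation in the SMD model of acetonitrile gives 60.6 kcal/mol, so that 0.8 kcal/mol lies between the two, inside the margin; had nothing been added, 2.1 kcal/mol would lie between the two.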